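How high is the barrier of the step `COC(OC)c1cnc[c:1]([N:8]=[N+:2]=[N-:4])[n:5]1>>COC(OC)c1cnc[c:1]2[n:8][n:2][n:4][n:5]12`, and what does its transition state look like?

The forecaster saw the structures, the bonds that change, the level, the medium and what was asked; it saw no number of the calculation. As drawn, from left to right, this step is an azide-tetrazole ring closure. The azide stands on C1 through N8. N5 is the ring nitrogen bonded to C1 and to the carbon that bears the dimethoxymethyl group. N5-N4 is the new bond, so a five-membered ring made of C1, N8, N2, N4 and N5 closes on the six-membered ring.

The forecaster reasoned that the azide would have to rotate and bend to bring N4 up to N5, and that this would cost it some of its stabilisation. It judged N5 a weak donor because the second ring nitrogen and the dimethoxymethyl group should pull electron density away from the ring. It expected the acetal carbon's group to dampen the lone pair of N5 slightly. The forecaster mistakenly thought the electron-poor ring would also make the azide less willing to accept, when such a ring in fact makes an azide a better acceptor. It concluded that the barrier should be higher than for an electron-rich heterocycle. For the geometry, the forecaster assumed that the transition state would come with the forming bond still long and the azide already clearly bent. It reasoned that this point would lie roughly midway along the distance coordinate, and it concluded that the transition state would be central.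

Now to the calculation. Energies are given in free energy (harmonic, 1 M) at ωB97X-D/def2-TZVP//B3LYP-D3(BJ)/def2-SVP in the gas phase and a barrier is counted from the minimum at the reactant end of the path, unless something else is named. The climb from the azide comes out as a barrier of 23.0 kcal/mol in free energy (harmonic, 1 M) above the minimum at the reactant end of the path at ωB97X-D/def2-TZVP//B3LYP-D3(BJ)/def2-SVP in the gas phase. The blind forecast of 22.0 kcal/mol for the barrier in free energy (harmonic, 1 M) above the minimum at the reactant end of the path at ωB97X-D/def2-TZVP//B3LYP-D3(BJ)/def2-SVP in the gas phase was 1.0 kcal/mol too low, which counts as a hit. The ring closure as a whole comes with a 1.1 kcal/mol reaction energy in free energy (harmonic, 1 M) between the minima at the two ends of the path at ωB97X-D/def2-TZVP//B3LYP-D3(BJ)/def2-SVP in the gas phase.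

Next, the geometry of the forming bond. The optimised saddle point has an N5-N4 distance of 1.95 Å at the transition state. The forecast of 2.10 Å for N5-N4 was 0.15 Å too long, which counts as a hit. In the tetrazole ring the computed structure has an N5-N4 distance of 1.35 Å at the product end of the path.

The electronic side comes next. The bond orders are of Wiberg's kind, in the IAO basis and the charges are IAO charges, at B3LYP-D3(BJ)/def2-SVP. The charges on the ring nitrogen run from -0.30 e on N5 at the reactant end of the path to -0.16 e on N5 at the transition state. Its partner in the new bond runs from -0.12 e on N4 at the reactant end of the path to -0.06 e on N4 at the transition state. The reacting atoms at the saddle point show N5-N4 with a bond order of 0.48, C1-N8 with a bond order of 1.21 and N2-N4 with a bond order of 2.08. N5-N4 has covered 38% of the way to its product bond order. As for the course of the reaction, the path runs in one stage.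

That leaves the look of the transition state. The blind forecast that the transition state would be central does not hold: this is an early transition state.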